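Start with the bonds, and read them off the drawing: `CNC(=O)[c:7]1cc[c:8]([O:11][CH2:10]/[CH:5]=[CH:3]/C)[cH:6][cH:1]1>>CNC(=O)[C:7]1=[CH:1][C@@H:6]([C@@H:3](C)[CH:5]=[CH2:10])[C:8](=[O:11])C=C1`. C6-C3 has to form and O11-C10 has to break. What do those labels sit on? O11 is the ether oxygen, joined to the ring carbon C8 on one side and to the methylene carbon C10 on the other. C10 carries C5, C5 is double-bonded to C3, and C3 bears the methyl group. C6 is the ring carbon next to C8, and C7, opposite C8 in the six-membered ring, carries the methylamide group.

Now look at the right-hand side. The ring still has six atoms, and C6 holds C3, which still bears its methyl group. C8-O11 rises to a double bond, which gives you a ketone. C10-C5 rises to a double bond and C5-C3 drops to a single bond, leaving a vinyl group on C3. Inside the ring, C6-C8 and C6-C1 drop to single bonds, and C1-C7 rises to a double bond.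

As drawn, from left to right, this step is a Claisen-type [3,3]-sigmatropic rearrangement of an allyl vinyl or allyl aryl ether, sulfide or amine.

So what has the calculation got for you? The saddle point and the minima on both sides were optimised at B3LYP-D3(BJ)/def2-SVP in the gas phase. At that saddle point, six of the eight labelled atoms form a ring, and they lie roughly as in the boat form of cyclohexane. How high is the barrier? And how much does the number change from one level to the next? Keep both questions open for a moment.

One convention before any energy: read every energy as electronic energy at B3LYP-D3(BJ)/def2-SVP in the gas phase unless the sentence names something else, and every barrier as measured from the reactant at its lowest located minimum. On that footing, the step has a barrier of 35.6 kcal/mol in electronic energy above the reactant at its lowest located minimum at B3LYP-D3(BJ)/def2-SVP in the gas phase. From end to end you have a reaction energy of 14.2 kcal/mol in electronic energy between the reactant and the product, each at its lowest located minimum at B3LYP-D3(BJ)/def2-SVP in the gas phase.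

Now exchange one basis set for another. What do you get at B3LYP-D3(BJ)/6-31G(d)? A single point on the structures you already have gives a barrier of 34.6 kcal/mol in electronic energy above the reactant at its lowest located minimum at B3LYP-D3(BJ)/6-31G(d)//B3LYP-D3(BJ)/def2-SVP in the gas phase. Beside it stands a reaction energy of 13.5 kcal/mol in electronic energy between the reactant and the product, each at its lowest located minimum at B3LYP-D3(BJ)/6-31G(d)//B3LYP-D3(BJ)/def2-SVP in the gas phase.

Next, take a different functional with a different basis set. What does ωB97X-D/6-311+G(d,p) say? Here you get a barrier of 40.0 kcal/mol in electronic energy above the reactant at its lowest located minimum at ωB97X-D/6-311+G(d,p)//B3LYP-D3(BJ)/def2-SVP in the gas phase. For the two ends of the step you get a reaction energy of 10.1 kcal/mol in electronic energy between the reactant and the product, each at its lowest located minimum at ωB97X-D/6-311+G(d,p)//B3LYP-D3(BJ)/def2-SVP in the gas phase. Set that barrier against the starting value: going from B3LYP-D3(BJ)/def2-SVP to ωB97X-D/6-311+G(d,p)//B3LYP-D3(BJ)/def2-SVP, in electronic energy in the gas phase, raises the barrier, counted from the reactant at its lowest located minimum, by 4.4 kcal/mol.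

And ωB97M-V/def2-TZVP? This single point yields a barrier of 42.5 kcal/mol in electronic energy above the reactant at its lowest located minimum at ωB97M-V/def2-TZVP//B3LYP-D3(BJ)/def2-SVP in the gas phase. Next to it stands a reaction energy of 11.8 kcal/mol in electronic energy between the reactant and the product, each at its lowest located minimum at ωB97M-V/def2-TZVP//B3LYP-D3(BJ)/def2-SVP in the gas phase. Make the same check once more: going from B3LYP-D3(BJ)/def2-SVP to ωB97M-V/def2-TZVP//B3LYP-D3(BJ)/def2-SVP, in electronic energy in the gas phase, raises the barrier, counted from the reactant at its lowest located minimum, by 6.9 kcal/mol.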